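Which groups sit on the reacting atoms of `C/[CH:1]=[CH:4]/[CH:3]=[CH2:7].Fc1cccc([CH:5]=[O:8])c1>>C[C@H:1]1[CH:4]=[CH:3][CH2:7][O:8][C@H:5]1c1cccc(F)c1`? A methyl group sits on C1, one end of the diene, and C7, the other end, is a bare methylene. C5 is the aldehyde carbon and carries a benzene ring with a fluorine meta to it. O8 is the aldehyde oxygen. C4 and C3, the inner carbons of the diene, bear only hydrogen.

What must change? Two bonds form, C1-C5 and C7-O8, and a ring of six atoms closes through C1, C4, C3, C7, O8 and C5. C4-C3 rises to a double bond. C1-C4 drops to a single bond, C3-C7 drops to a single bond, and C5-O8 drops to a single bond.

As drawn, from left to right, this step is a hetero-Diels-Alder reaction of a diene with a heterodienophile.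

What should this cost? The forecaster reasoned that a carbonyl with no acid present should be a poor partner for the diene. It expected the barrier to carry that weakness. It thought the methyl group and the fluorine would roughly cancel each other.

What should the step give back? The exchange of three pi bonds for two new single bonds and one pi bond should release energy. The forecaster reasoned that the gain would be smaller than in an all-carbon case. It thought the strong carbon-oxygen pi bond would trim the gain. It expected the lost conjugation of the carbonyl with the ring, and of the diene, to trim it further.

How high is the barrier? Unless something else is named, an energy here is an electronic energy at ωB97M-V/def2-TZVP on geometries from B3LYP-D3(BJ)/def2-SVP in the gas phase and a barrier is counted from the separated molecules. On that footing the calculation gives a 25.3 kcal/mol barrier at ωB97M-V/def2-TZVP//B3LYP-D3(BJ)/def2-SVP in the gas phase, in electronic energy, above the separated molecules. The blind forecast of 27.0 kcal/mol for the barrier in electronic energy above the separated molecules at ωB97M-V/def2-TZVP//B3LYP-D3(BJ)/def2-SVP in the gas phase lies 1.7 kcal/mol over the calculated value and counts as a hit.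

What does the same saddle point cost in other kinds of energy? Zero-point energy brings a 27.4 kcal/mol barrier at ωB97M-V/def2-TZVP//B3LYP-D3(BJ)/def2-SVP in the gas phase, in electronic energy with zero-point energy, above the separated molecules. Enthalpy gives a 26.4 kcal/mol barrier at ωB97M-V/def2-TZVP//B3LYP-D3(BJ)/def2-SVP in the gas phase, in enthalpy, above the separated molecules. In free energy the calculation has a 41.0 kcal/mol barrier at ωB97M-V/def2-TZVP//B3LYP-D3(BJ)/def2-SVP in the gas phase, in free energy (harmonic, 1 atm), above the separated molecules.

The treatment of low modes after Grimme gives each vibration an entropy between that of a harmonic oscillator and that of a free rotor, closer to the rotor the softer the vibration, while zero-point energy and enthalpy stay harmonic. That treatment yields a 41.8 kcal/mol barrier at ωB97M-V/def2-TZVP//B3LYP-D3(BJ)/def2-SVP in the gas phase, in free energy (low modes after Grimme, 1 atm), above the separated molecules. At the other standard state the calculation reports a 39.1 kcal/mol barrier at ωB97M-V/def2-TZVP//B3LYP-D3(BJ)/def2-SVP in the gas phase, in free energy (harmonic, 1 M), above the separated molecules, and the low-mode treatment reports a 39.9 kcal/mol barrier at ωB97M-V/def2-TZVP//B3LYP-D3(BJ)/def2-SVP in the gas phase, in free energy (low modes after Grimme, 1 M), above the separated molecules.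

Where does the step lead? The calculation reaches a -23.5 kcal/mol reaction energy at ωB97M-V/def2-TZVP//B3LYP-D3(BJ)/def2-SVP in the gas phase, in electronic energy, between the separate, relaxed molecules of the two sides. The blind forecast of -18.0 kcal/mol for the reaction energy in electronic energy between the separate, relaxed molecules of the two sides at ωB97M-V/def2-TZVP//B3LYP-D3(BJ)/def2-SVP in the gas phase lies 5.5 kcal/mol over the calculated value. The path shows a -15.1 kcal/mol reaction energy at ωB97M-V/def2-TZVP//B3LYP-D3(BJ)/def2-SVP in the gas phase, in electronic energy, between the minima at the two ends of the path. It also shows a -11.4 kcal/mol reaction energy at B3LYP-D3(BJ)/def2-SVP in the gas phase, in electronic energy, between the minima at the two ends of the path.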